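Two bonds are the job in `COC(=O)C[C:8](=[CH2:3])[CH2:1][O:2][C:5]#[N:4]>>COC(=O)C[C:8]([CH2:3][N:4]=[C:5]=[O:2])=[CH2:1]`: N4-C3 forms, joining the nitrogen end of the cyano group to the terminal alkene carbon, and O2-C1 breaks, parting the oxygen from its methylene carbon. The starting material is an allyl cyanate, with the methylene C1 standing between O2 and the alkene carbon C8. O2 carries the cyano group, C5 triple-bonded to N4, and C3 is the unsubstituted methylene end of the alkene. C8 is the middle carbon of the allyl unit, and its remaining substituent is a methylene carrying the methyl ester group. Across the allyl part, C1-C8 rises to a double bond and C8-C3 drops to a single bond. In the cyanate part, C5-O2 rises to a double bond and N4-C5 drops to a double bond. At the transition state the reacting atoms form a ring of six atoms, running C1, O2, C5, N4, C3, C8. The product is an allyl isocyanate: C3 now bears the isocyanate nitrogen, and C1 has become the methylene end of the alkene.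

34 reactions that we have computed ourselves make up a card (the numbers of one class's reactions, counted together) of this reaction's class: each is, as drawn, a [3,3]-sigmatropic rearrangement of an allylic cyanate or thiocyanate to an isocyanate or isothiocyanate; they all start from an allyl cyanate. The card's members are told apart by the group on the middle allyl carbon of the cyanate; no other drawn feature differs among them. The setting: electronic energy, ωB97M-V/def2-TZVP//B3LYP-D3(BJ)/def2-SVP, the gas phase; a barrier is measured from the minimum at the reactant end of the path. With 20.0 kcal/mol as their median, eight of ten of the card's barriers fall between 18.8 kcal/mol and 23.4 kcal/mol. Tried on its own members, each left out in turn, the median of the others misses the calculated barrier by 1.3 kcal/mol on the mean; 79% of these estimates lie within two kcal/mol. For this reaction the estimate, the median of the other members, is 20.0 kcal/mol. 20.1 kcal/mol is the barrier from this reaction's own calculation. Among the card's barriers this one lies inside the span that holds eight of ten. At 0.1 kcal/mol too low, the estimate's miss is smaller than the card's mean error of 1.3 kcal/mol. At the saddle point, the card has N4-C3 between 2.33 Å and 2.44 Å in eight of ten reactions and estimates 2.41 Å; calculated: 2.43 Å; the card has O2-C1 between 1.97 Å and 2.07 Å in eight of ten reactions and estimates 2.02 Å; calculated: 2.01 Å.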